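Both rings stay whole on either side of this step, and so do the amide arm and every substituent you can count on them. Here is the molecule: `[c:2]1(-[n:7]2[c:9]([CH3:3])c(n[n:1]2)C(Nc2cccc(Cl)c2C)=O)[c:5](cc(c[cH:6]1)C)[CH3:8]`. No bond forms or breaks: this is the passage of two linked aromatic rings through one plane. The moving part is N7-C2, the single bond that joins a benzene ring, through C2, to a triazole ring, through N7. Follow the triazole around from N7 and you meet N1, then a second bare nitrogen, then a carbon carrying the amide, then C9, which closes the ring back to N7. Structures and energies were computed with a neural network potential, OrbMol v2. Now look at the four atoms that flank the moving bond. Next to the axis, C5 bears a methyl group, C6 bears a hydrogen, C9 bears a methyl group and N1 is bare. Of the named hydrogens, H3 belongs to the methyl group on the triazole, H8 to the methyl group on the benzene ring, and H6 to the benzene ring itself. Further out, a third methyl group stands opposite C2, and the amide nitrogen carries another benzene ring, bearing a chlorine and a methyl group.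

What does the drawing leave open? Which neighbours have to slide past each other? In the flat form C9 lines up with C6, and N1 with C5. How far must the rings turn to get there? At the top of the barrier the angle between the two ring planes comes to 0°; it is about 75° in the starting form and about 70° in the final form. The dihedral angle C9-N7-C2-C5 is 180° at the top of the barrier. How near do the flanking groups come? Where C9 passes C6, the nearest approach is H3···H6 at 2.03 Å. At the top of the barrier, where N1 meets C5, N1···H8 is down to 2.49 Å. Does the framework around the axis give way? In the starting form the angle N7-C2-C5 is 119°, at the top of the barrier 122°, in the final form 119°. And the moving bond itself? N7-C2 is 1.44 Å at the top of the barrier, against 1.43 Å in the starting form and 1.43 Å in the final form. The potential imitates ωB97M-V with def2-TZVPD. So what does the whole passage cost, and how high is the top? The measure is gas-phase electronic energy, from the starting minimum, save where noted. The molecule makes a climb of 8.9 kcal/mol in electronic energy to the saddle point, and the same step carries a free energy barrier of 11.1 kcal/mol at 298 K (low modes treated after Grimme). The barrier comes from one initial conformer. How do the two ends of the step compare? The end minus the start is 0.0 kcal/mol in electronic energy, too little to call one the lower. In free energy at 298 K, the end minus the start is -0.2 kcal/mol. One last matter for you: the triazole has a second way past the benzene ring, with its neighbours exchanged. The passage with C9 facing C5 was not computed.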